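`C[N-:2][N+:3]#[C:9]C(F)(F)F.CO[CH:8]=[CH2:6]`

The ring of atoms in which the bonds change has five members at the saddle point, N2, N3, C9, C6 and C8, and they belong to the reaction `C[N-:2][N+:3]#[C:9]C(F)(F)F.CO[CH:8]=[CH2:6]>>CO[C@@H:8]1[N:2](C)[N:3]=[C:9](C(F)(F)F)[CH2:6]1`. The step drawn here, read from left to right, is a 1,3-dipolar cycloaddition of a nitrile imine to an alkene.

The left side holds two molecules. `C[N-:2][N+:3]#[C:9]C(F)(F)F` is the nitrile imine. Read along its chain, a methyl group stands on N2, N2 carries the formal negative charge, N3 carries the formal positive charge, and N3 is joined by a triple bond to C9. C9 carries a trifluoromethyl group and no hydrogen. N3 carries no group of its own, its two neighbours being N2 and C9. `[CH2:6]=[CH:8]OC` is the alkene, methyl vinyl ether. Its double bond joins C8 to C6. C8 carries a methoxy group and one hydrogen, and C6 is a methylene end with two hydrogens and nothing else.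

Two bonds form between the partners. C9-C6 is a new bond, and it joins the carbon with the trifluoromethyl group to the methylene end. N2-C8 is a new bond, and it joins the nitrogen with the methyl group to the carbon with the methoxy group. C9-N3 drops to a double bond, and C6-C8 drops to a single bond. N2-N3 is drawn as a single bond on both sides of the arrow. Every atom of both partners ends up in the one product.

That product, `CO[C@H:8]1[CH2:6][C:9](C(F)(F)F)=[N:3][N:2]1C`, is a five-membered ring, and going round it one meets N2, N3, C9, C6 and C8. The two formal charges are gone from the drawing. N2 keeps its methyl group and is bonded to N3 and C8. N3 is joined by a double bond to C9, which keeps its trifluoromethyl group. C6 is now a ring methylene between C9 and C8. C8 keeps its methoxy group and its hydrogen, and with four different neighbours it is a stereocentre, drawn here as one configuration.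

At B3LYP-D3(BJ)/def2-SVP in the gas phase: electronic energies, counted from the complex of the two partners; a bond's progress is the share made of its change in Wiberg bond order between the path's two ends. 7.5 kcal/mol is the barrier, -63.2 kcal/mol the reaction energy. The saddle point has C9-C6 at 2.27 Å (bond order 0.26) and N2-C8 at 2.75 Å (bond order 0.10). There the two forming bonds have come 18% of their way on the mean; in its class, 273 steps computed alike, the median is 23% and eight of ten lie between 19% and 26%: this step lies at the lower edge of that span, within a point of its end. These steps split at their median reaction energy, -56.0 kcal/mol: the more downhill half has its saddle points at a median of 22%, the other half at 25%: in this class the bonds have come less far at the saddle points of the more downhill steps; this step is of the more downhill half. Beside two other classes computed alike, from the most downhill on, each with its median reaction energy and the median of how far the bonds have come at its saddle points: this step's class, 273 steps: -56.0 kcal/mol, 23%; a [2+2] cycloaddition of a ketene with a carbonyl compound to a beta-lactone, 342 steps: -30.7 kcal/mol, 34%; a four-electron ring opening of a 1-azetine, 284 steps: -6.2 kcal/mol, 46%. On a next step of this step's class allow for 4 points to either side of the class's median: eight of ten or more of its steps lie within that; less far the more downhill that next step is.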